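Start with what you can read off the structures as drawn, the groups on and next to the reacting atoms: `CC(C)[C:7]1=[CH:3][C:5](=O)[C@@H:4]1C#N>>CC(C)/[C:7]([CH:3]=[C:5]=O)=[CH:4]\C#N`. As drawn, from left to right, this step is an electrocyclic ring opening of a cyclobutenone to a vinylketene.

The molecule on the left holds a four-membered ring. Which atoms make it up? The ring runs from C7 to C3, on to C5, on to C4 and back to C7. C7 bears an isopropyl group and no hydrogen, and the ring's double bond joins it to C3. C3 bears one hydrogen. C5 is the carbonyl carbon, and its oxygen is its one substituent. C4 bears one hydrogen and the cyano group, and it is the stereocentre of the molecule. So the cyano group stands on the carbon next to the carbonyl carbon, and the isopropyl group stands on the other ring neighbour of C4.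

Which bonds change? C5-C4 breaks, and it is the one bond that breaks; as drawn, no bond forms between atoms that were unbonded. Three more bonds change their order. C3-C7 drops to a single bond. C5-C3 rises to a double bond. C7-C4 rises to a double bond. All of these bonds lie within the ring of the left-hand molecule. The isopropyl group, the cyano group, the oxygen and the two hydrogens stay on the atoms that held them.

What is new on the right? The molecule is now an open chain. C5 is the central carbon of a ketene unit, double-bonded to both its oxygen and C3. C7 and C4 now make up a new alkene, and C4 is a planar alkene carbon bearing its hydrogen and the cyano group.

B3LYP-D3(BJ)/def2-SVP for energies, geometries and harmonic frequencies alike, an ideal gas at 298.15 K and 1 atm; in this class one molecule passes through the saddle point, and barriers count from the minimum at the reactant end of the path. The Gibbs free energy of activation is the electronic barrier plus the changes in zero-point energy and thermal enthalpy, plus the entropy term, which is minus the temperature times the change in entropy. In electronic energy 17.6 kcal/mol, in free energy 16.6 kcal/mol: this reaction's correction comes to -1.0 kcal/mol. 96 reactions of the class are counted: their median correction is -1.4 kcal/mol, and four of five run from -2.0 kcal/mol to -1.0 kcal/mol; here it lies at the upper end of that range. A margin of 0.6 kcal/mol around the electronic barrier less 1.4 kcal/mol took in at least four in five of these reactions: keep it for a further reaction. What the median correction gives here, 16.2 kcal/mol, misses the computed 16.6 kcal/mol by 0.4 kcal/mol: inside the margin.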